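Which bonds have to be made and broken when these two molecules combine, `c1ccc([N+:1](=[CH2:7])[O-:9])cc1.N#CC[CH:6]=[CH2:3]>>N#CC[C@H:6]1[O:9][N:1](c2ccccc2)[CH2:7][CH2:3]1`, and what sits at the atoms that react?

The step drawn here, read from left to right, is a 1,3-dipolar cycloaddition of a nitrone to an alkene.

Two bonds have to be made, C7-C3 and O9-C6, and no bond has to be broken outright. In the same step, C7-N1 drops to a single bond and C3-C6 drops to a single bond. The link between N1 and O9 is drawn as a single bond on both sides of the arrow.

Let us take the molecules one at a time, beginning on the left. The nitrone is `[CH2:7]=[N+:1]([O-:9])c1ccccc1`. C7 is a methylene end, joined to N1 by the double bond. N1 carries the formal positive charge and a phenyl ring, attached directly through one ring carbon. O9 is a terminal oxygen with a single bond to N1 and the formal negative charge. So C7 and O9 are the two ends that take up new bonds, with N1 between them.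

The alkene is `[CH2:3]=[CH:6]CC#N`. Its double bond joins C3 and C6. C3 is a methylene end carrying two hydrogens. C6 carries one hydrogen and a cyanomethyl group, a methylene unit that links it to the cyano group. Neither that group nor the phenyl ring has a bond among those that change.

The transition state of this step is exo, with the reacting atoms in a ring of five atoms.

The product, `N#CC[C@@H:6]1[CH2:3][CH2:7][N:1](c2ccccc2)[O:9]1`, holds a new saturated ring of five atoms, closed by the new bonds C7-C3 and O9-C6. The formal charges are gone: N1 is a neutral ring nitrogen bearing the phenyl ring, and C6 now bears O9 beside its cyanomethyl group and is a stereocentre as drawn.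

Both barriers are electronic energies in the gas phase, counted from the complex of the two partners, on geometries from B3LYP-D3(BJ)/def2-SVP. At B3LYP-D3(BJ)/def2-SVP the saddle point lies 0.6 kcal/mol below the separated molecules and above the complex to which they first bind, 9.6 kcal/mol below them: the barriers here count from that complex. The depth of the complex is no sharp number here: in a double-zeta basis close partners borrow each other's basis functions, and that lowers both the complex and the transition state by a few kcal/mol against the separated molecules. At B3LYP-D3(BJ)/def2-SVP this step's barrier is 9.0 kcal/mol, at ωB97M-V/def2-TZVP 12.6 kcal/mol: a move by +3.6 kcal/mol. The class's own record, 386 steps computed alike: a median move of +2.8 kcal/mol, eight of ten from +1.4 kcal/mol to +4.1 kcal/mol: this step lies inside that span. For a next step of this class computed alike: add the class's median to the barrier at B3LYP-D3(BJ)/def2-SVP and allow for 1.4 kcal/mol: in eight of ten or more of these steps the sum lay that near the barrier at ωB97M-V/def2-TZVP. For this step the sum is 11.8 kcal/mol and the barrier at ωB97M-V/def2-TZVP 12.6 kcal/mol: 0.8 kcal/mol apart, within the allowance; with nothing added the two barriers lie 3.6 kcal/mol apart; this step is one of the 386 steps counted.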